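On seeing the structures the forecaster thought at once of the ends: which end of one molecule should meet which end of the other? The reaction as drawn is `CC(C)/[CH:3]=[S+:5]/[O-:6].c1cc([CH:7]=[CH2:1])cs1>>CC(C)[C@@H:3]1[S:5][O:6][C@H:7](c2ccsc2)[CH2:1]1`. As drawn, from left to right, this step is a 1,3-dipolar cycloaddition of a sulfine (a thiocarbonyl oxide) to an alkene. Partner A is `CC(C)/[CH:3]=[S+:5]/[O-:6]`, which bears C3, S5 and O6, and partner B is `[CH2:1]=[CH:7]c1ccsc1`, which bears C1 and C7.

What can be read off the drawing comes next. C3 carries the isopropyl group and a double bond to S5, and S5 carries O6, with a formal plus on sulfur and a formal minus on oxygen. C1 is the methylene end of the vinyl group, and C7 is the carbon that bears the thiophene ring. Two bonds form, C3-C1 and O6-C7. The C3-S5 double bond drops to a single bond, and C1-C7 drops to a single bond. The product is a five-membered ring of C3, S5, O6, C7 and C1.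

The forecaster reasoned that C1 should be the electron-rich, open end of the alkene. It reasoned that C3 next to the positive sulfur should be the electron-poor end of the dipole. The forecaster thought that C7 could spread charge into the thiophene ring and that the oxygen end should close at a later stage. The forecaster expected C3-C1 to be the shorter of the two at the transition state, with O6-C7 clearly longer. It inferred from these lengths that the transition state should be reached before the midpoint of the path, so it should count as early. The forecaster judged the sulfine a reactive dipole and the alkene a decent partner. It reasoned that the loss of translational and rotational freedom should add an entropic cost to the barrier.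

Each of those claims needs a number. Does one transition state link the two sides at all? The optimised structure has a single imaginary frequency of 314i cm-1. This is the endo transition state, and its reacting atoms form a ring of five atoms.

How far apart, then, are the atoms that must bond? The calculation finds C3-C1 at 2.11 Å at the transition state, and the forecast of 2.18 Å for C3-C1 is 0.07 Å longer than the calculated value and counts as a hit. The second pair needs its own answer, and there the structure has O6-C7 at 2.64 Å. The forecast of 2.50 Å for O6-C7 is 0.14 Å shorter than the calculated value and counts as a hit. For scale, the bonds finally settle with C3-C1 at 1.54 Å at the product end of the path and O6-C7 at 1.45 Å.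

A length is one measure, and how much bonding has arrived is another question. Bond orders are Wiberg bond orders in the IAO basis and charges are IAO charges, at B3LYP-D3(BJ)/def2-SVP. The new bonds stand at a bond order of 0.45 for C3-C1 at the transition state and a bond order of 0.14 for O6-C7. The bonds of the old framework show a bond order of 1.27 for C3-S5, a bond order of 1.48 for C1-C7 and a bond order of 1.19 for S5-O6.

How much of the journey does that represent? C3-C1 has covered 45% of the way to its product bond order, and O6-C7 has covered 15% of the way to its product bond order. On average the two forming bonds stand at 30% of their change in bond order. The blind forecast that the transition state would be early holds: this is an early transition state.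

What of the relation between the two new bonds? The pair has a synchronicity of 0.51 at the transition state. Along the path C3-C1 changes before O6-C7, and the path runs in two stages through a single transition state, with no minimum between them. And what moves as the system crosses the saddle point? C3-C1 makes up 89% of the stretching of the two forming bonds in the imaginary mode.

That leaves the question of cost, which cannot be answered from the geometry. Barriers are counted from the separated molecules; unless something else is named they are given in free energy (harmonic, 1 M), in the gas phase, at ωB97M-V/def2-TZVP//B3LYP-D3(BJ)/def2-SVP. Bending the molecules into shape is one part of it: the electronic distortion energy of partner A at B3LYP-D3(BJ)/def2-SVP in the gas phase, 12.8 kcal/mol, is larger than that of partner B, 9.0 kcal/mol. Set against this stands an electronic interaction energy of -18.9 kcal/mol between the two distorted partners at the transition state at B3LYP-D3(BJ)/def2-SVP in the gas phase. Which frontier orbitals lie closest in energy? The gap from the HOMO of partner B to the LUMO of partner A at B3LYP-D3(BJ)/def2-SVP, 4.2 eV, is smaller than the gap from the HOMO of partner A to the LUMO of partner B at B3LYP-D3(BJ)/def2-SVP, 5.6 eV.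

Where does the step end? The two sides are separated by a reaction energy in free energy (harmonic, 1 M) between the separate, relaxed molecules of the two sides at ωB97M-V/def2-TZVP//B3LYP-D3(BJ)/def2-SVP in the gas phase that comes to -19.3 kcal/mol. That says where the path finishes, and the climb is still to be answered. One reading of it is a barrier in electronic energy above the separated molecules at B3LYP-D3(BJ)/def2-SVP in the gas phase that comes to 3.0 kcal/mol. The reading that decides the question is a barrier in free energy (harmonic, 1 M) above the separated molecules at ωB97M-V/def2-TZVP//B3LYP-D3(BJ)/def2-SVP in the gas phase that comes to 27.5 kcal/mol. The blind forecast of 23.5 kcal/mol for the barrier in free energy (harmonic, 1 M) above the separated molecules at ωB97M-V/def2-TZVP//B3LYP-D3(BJ)/def2-SVP in the gas phase lies 4.0 kcal/mol under the calculated value.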